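`CCC[C@:7]12[CH:4]=[CH:5][C@H:8]([CH2:11][CH2:2]1)[C:3](C#N)=[C:1]2C#N`

A propyl group sits on C7 and a hydrogen on C8, the two bridgehead carbons of the reactant, and a cyano group sits on each of C1 and C3, the alkene carbons bonded to those bridgeheads; the reaction as drawn is `CCC[C@:7]12[CH:4]=[CH:5][C@H:8]([CH2:11][CH2:2]1)[C:3](C#N)=[C:1]2C#N>>CCC[c:7]1[cH:4][cH:5][cH:8][c:3](C#N)[c:1]1C#N.[CH2:11]=[CH2:2]`. As drawn, from left to right, this step is a retro-Diels-Alder loss of an alkene from a bicyclooctadiene to an arene. The reactant `CCC[C@:7]12[CH:4]=[CH:5][C@H:8]([CH2:11][CH2:2]1)[C:3](C#N)=[C:1]2C#N` is a bicyclic diene with three two-carbon bridges joining C7 to C8: the alkene pair C4 and C5, the alkene pair C1 and C3, and the methylene pair C2 and C11. Two molecules stand on the product side. One is `CCC[c:7]1[cH:4][cH:5][cH:8][c:3](C#N)[c:1]1C#N`, a benzene ring of six carbons with a propyl group and two cyano groups on three neighbouring positions. The other is ethene, `[CH2:11]=[CH2:2]`. Two bonds break: C7-C2 and C8-C11. As drawn, no new bond joins two atoms that are separate in the reactant. C11-C2 rises to a double bond. C7-C4, C7-C1, C5-C8 and C8-C3, single as drawn in the reactant, gain double-bond character as bonds of the arene ring. C4-C5 and C3-C1, double as drawn in the reactant, are ring bonds of the arene on the product side. By reaction energy is meant the difference between the separate, relaxed molecules of the two sides; the geometries come from B3LYP-D3(BJ)/def2-SVP and stay the same at both levels; all energies are electronic energies in the gas phase. The reaction energy of this step is -7.5 kcal/mol at B3LYP/def2-SVP, 0.4 kcal/mol at B3LYP-D3(BJ)/def2-SVP, a shift of +7.9 kcal/mol; so the reaction energy changes sign with the level. In this class, with 149 steps counted, shifts run from +7.2 kcal/mol to +9.4 kcal/mol in eight cases of ten, with a median of +8.0 kcal/mol; this step, one of those counted, lies inside that span. As to a further step of the class, the class's rule gives its reaction energy at B3LYP-D3(BJ)/def2-SVP as the one at B3LYP/def2-SVP plus 8.0 kcal/mol, give or take 1.4 kcal/mol, as far as that span reaches from the median; it is the shift's spread that the margin measures: how near either level comes to the true value is another matter. Applied to this step, the rule turns -7.5 kcal/mol into 0.5 kcal/mol (plus 8.0 kcal/mol), against 0.4 kcal/mol at B3LYP-D3(BJ)/def2-SVP; the difference, 0.1 kcal/mol, is inside the margin.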